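The exam question: trace the step `c1coc([C:9](c2ncco2)=[CH:3][CH2:1][N:2]=[N+:4]=[N-:6])n1>>c1coc([C:9](c2ncco2)([N:6]=[N+:4]=[N-:2])[CH:3]=[CH2:1])n1` from the reactant end of its path to the product end, and state where the transition state lies and in what order the bonds change.

In the reactant, C9 carries two identical ring substituents and is joined to C3 by a double bond. Each of these rings is five-membered and holds one oxygen and one nitrogen. C3 bears one hydrogen and links C9 to C1, a methylene end. C1 carries the azide chain through N2, and the chain runs on through N4 to N6. N4 has the positive formal charge and N6 the negative one. In the product, C9 has four substituents: the two rings, C3 and N6. C3 and C1 are joined by a double bond, and the azide chain hangs from C9 through N6, with the negative formal charge on N2.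

Comparing the two sides, N6-C9 forms and N2-C1 breaks. C1-C3 rises to a double bond and C3-C9 drops to a single bond. The two rings stay on C9, and their bonds are drawn alike on both sides. The atoms in play are the carbons C1, C3 and C9 and the nitrogens N2, N4 and N6.

As drawn, from left to right, this step is a [3,3]-sigmatropic shift of an allylic azide (Winstein rearrangement).

By bond order is meant the Wiberg bond order in the IAO basis. In what follows, unless something else is named, an energy here is an electronic energy at B3LYP-D3(BJ)/def2-SVP in the gas phase, and a barrier is counted from the minimum at the reactant end of the path. The path has a single stage.

The two bonds to watch are N6-C9 and N2-C1. 50% into the stretch of the path in which the bonds change, the electronic energy at B3LYP-D3(BJ)/def2-SVP in the gas phase stands at 27.2 kcal/mol above the minimum at the reactant end of the path; N6-C9 is 2.20 Å long (bond order 0.28), N2-C1 is 2.35 Å long (0.23). Where does the transition state lie? The transition state comes at 53% of the stretch of the path in which the bonds change. The climb to it comes out, in the calculation, as a barrier in electronic energy above the minimum at the reactant end of the path at B3LYP-D3(BJ)/def2-SVP in the gas phase that comes to 27.2 kcal/mol. Next to it stands a barrier in electronic energy above the minimum at the reactant end of the path at ωB97M-V/def2-TZVP//B3LYP-D3(BJ)/def2-SVP in the gas phase that comes to 32.0 kcal/mol.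

How far have N6-C9 and N2-C1 changed at the transition state? The two forming and breaking bonds have made 56% of their change in bond order at the transition state, on average: by that measure (under 40% early, over 60% late) it is central; where it lies on the way, in per cent of the stretch, is another measure. Which of the two is further along there? At the transition state, N2-C1 is further along than N6-C9. Do they change together or one after the other? Along the path N2-C1 changes before N6-C9. Where on the stretch does each of the two bonds reach the midpoint of its change? N2-C1 reaches half of its change at 29% of the stretch of the path in which the bonds change, and N6-C9 reaches half of its change at 66% of that stretch.

N6-C9 and N2-C1 are the bonds to read once more. 100% into the stretch of the path in which the bonds change, the electronic energy at B3LYP-D3(BJ)/def2-SVP in the gas phase stands at 17.7 kcal/mol above the minimum at the reactant end of the path; N6-C9 is 1.56 Å long (bond order 0.83), N2-C1 is 2.97 Å long (0.02). At 100% of that stretch the path is not yet at its end: the energy there lies 6.2 kcal/mol above the minimum at the product end of the path. The calculation finds a reaction energy in electronic energy between the minima at the two ends of the path at B3LYP-D3(BJ)/def2-SVP in the gas phase that comes to 11.5 kcal/mol.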